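`CC(C)CC[S:7]C.CO[CH2:6][Br:8]`

S7 in `CSCCC(C)C` carries a methyl group and a branched alkyl chain, and it has no charge. C6 in `CO[CH2:6][Br:8]` carries a methoxy group, Br8 and two hydrogens. The methoxy oxygen is bonded directly to C6. The whole step as drawn is `CC(C)CC[S:7]C.CO[CH2:6][Br:8]>>CO[CH2:6][S@+:7](C)CCC(C)C.[Br-:8]`. The step drawn here, read from left to right, is a bimolecular alkylation of a sulfide by an alkyl halide to a sulfonium salt. S7-C6 forms and C6-Br8 breaks. On the right-hand side S7 has three carbons attached and carries the positive charge, and bromine stands alone as `[Br-]`. Two neutral molecules go in and two ions come out.

From these structures a forecaster would start with the methoxy group. The forecaster argued that sulfur would attack C6 from the side opposite the bromine. The forecaster reasoned that an oxygen lone pair would feed electron density into C6 during the stretching of C6-Br8. It reasoned that the oxygen would pay for that stretching, and it concluded that C6-Br8 should change ahead of S7-C6. The chain on S7 was thought to be remote enough to leave sulfur free to attack. The sulfur should be a soft, moderately strong attacker, and bromine should leave easily. The forecaster expected a low barrier from that pairing. The transition state should arrive with S7-C6 still long and C6-Br8 only partly stretched, and the forecaster judged that position early. The forecaster pictured a single transition state with no intermediate, and it concluded that the path would run in one stage.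

Now to the calculation: the level is B3LYP-D3(BJ)/ma-def2-SVP (with p functions on hydrogen) in a conductor-like polarizable continuum model of acetonitrile and the energies are given in electronic energy, unless something else is named; a barrier is counted from the complex of the two partners; the geometries were optimised in that medium too. Bond orders are Wiberg bond orders in the IAO basis. For S7-C6 and C6-Br8, at 3% of the stretch of the path in which the bonds change the electronic energy at B3LYP-D3(BJ)/ma-def2-SVP (with p functions on hydrogen) in a conductor-like polarizable continuum model of acetonitrile is 1.5 kcal/mol above the complex of the two partners, with S7-C6 at 3.25 Å (bond order 0.03), C6-Br8 at 2.17 Å (0.75).

Where does the transition state lie? The transition state comes at 45% of the stretch of the path in which the bonds change. The blind forecast that the transition state would be early does not hold: judged by how far the bond changes have come at the transition state, 46% on average (under 40% early, over 60% late), the transition state is central; the per cent of the stretch says where it lies on the way, which is another measure.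

How high does the pass stand? The calculation finds a barrier of 9.5 kcal/mol in electronic energy above the complex of the two partners at ωB97M-V/def2-TZVP//B3LYP-D3(BJ)/ma-def2-SVP (with p functions on hydrogen) in a conductor-like polarizable continuum model of acetonitrile. The path's own profile carries a barrier of 5.4 kcal/mol in electronic energy above the complex of the two partners at B3LYP-D3(BJ)/ma-def2-SVP (with p functions on hydrogen) in a conductor-like polarizable continuum model of acetonitrile. The blind forecast of 9.0 kcal/mol for the barrier in electronic energy above the complex of the two partners at B3LYP-D3(BJ)/ma-def2-SVP (with p functions on hydrogen) in a conductor-like polarizable continuum model of acetonitrile came out 3.6 kcal/mol too high.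

Do C6-Br8 and S7-C6 change together or one after the other? The blind forecast that C6-Br8 would change before S7-C6 along the path holds: along the path C6-Br8 changes before S7-C6. In figures, C6-Br8 is half changed at 32% of the stretch of the path in which the bonds change, and S7-C6 is half changed at 65% of that stretch.

What shape does the energy path take? The blind forecast that the path would run in one stage does not hold: the path runs in two stages through a single transition state, with no minimum between them.

Then, for S7-C6 and C6-Br8, at 50% of the stretch of the path in which the bonds change the electronic energy at B3LYP-D3(BJ)/ma-def2-SVP (with p functions on hydrogen) in a conductor-like polarizable continuum model of acetonitrile is 5.3 kcal/mol above the complex of the two partners, with S7-C6 at 2.67 Å (bond order 0.27), C6-Br8 at 2.79 Å (0.24). At 50% of that stretch the path is not yet at its end: the energy there lies 11.7 kcal/mol above the minimum at the product end of the path. The calculation gives a reaction energy in electronic energy between the minima at the two ends of the path at B3LYP-D3(BJ)/ma-def2-SVP (with p functions on hydrogen) in a conductor-like polarizable continuum model of acetonitrile that comes to -6.4 kcal/mol.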